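Here is the reaction as drawn: `O=[C:5]=[C:3](F)F.C[C:7]#[C:8]Cc1ccccc1>>C[C:7]1=[C:8](Cc2ccccc2)[C:5](=O)[C:3]1(F)F`. The step drawn here, read from left to right, is a [2+2] cycloaddition of a ketene with an alkyne to a cyclobutenone.

Start with what sits on the reacting atoms. C3 carries two fluorines and no hydrogen, and it is double-bonded to C5. C5 in turn carries the oxygen, so this carbon has a double bond on each side. On the other partner, C7 and C8 are the two ends of the triple bond. C7 carries a methyl group. C8 carries a benzyl group, a methylene linked to a phenyl ring. Neither of these two carbons has a hydrogen on it.

The new connections as drawn pair C3 with C7 and C5 with C8. So C3-C7 and C5-C8 are the two bonds that form. C3-C5 drops to a single bond, and C8-C7 drops to a double bond. The product as drawn holds a four-membered ring. Going round it one meets C3, C5, C8 and C7, with the ketone oxygen on C5 and both fluorines on C3. The methyl group stays on C7 and the benzyl group on C8. What the drawing leaves open is the height of the climb and the timing of the two new bonds.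

Unless something else is named, barriers are counted from the complex of the two partners and given in electronic energy, in the gas phase, at B3LYP-D3(BJ)/def2-SVP. The charges are IAO charges and the bond orders are of Wiberg's kind, in the IAO basis.

How high is the climb? It comes out as a barrier of 6.7 kcal/mol at B3LYP-D3(BJ)/def2-SVP in the gas phase, in electronic energy, above the complex of the two partners. Right beside it stands a barrier of 8.2 kcal/mol at ωB97M-V/def2-TZVP//B3LYP-D3(BJ)/def2-SVP in the gas phase, in electronic energy, above the complex of the two partners.

Where on the path does the transition state lie? The transition state is reached at 16% of the stretch of the path in which the bonds change. Judged by how far the bond changes have come at the transition state, 20% on average (under 40% early, over 60% late), the transition state is early; the per cent of the stretch says where it lies on the way, which is another measure.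

Which of the two new bonds has come further there? At the transition state, C3-C7 is less advanced than C5-C8.

And do the two bonds change together, or one after the other? Along the path C5-C8 changes before C3-C7. The path runs in two stages through a single transition state, with no minimum between them.

Look at C3-C7 and C5-C8 along the way: the point at 25% of the stretch of the path in which the bonds change has an electronic energy at B3LYP-D3(BJ)/def2-SVP in the gas phase of 4.8 kcal/mol above the complex of the two partners, with 2.70 Å for C3-C7 (bond order 0.17), 1.63 Å for C5-C8 (0.66). Then take the same two bonds again: the point at 74% of that stretch has an energy of -6.7 kcal/mol, with 2.10 Å for C3-C7 (bond order 0.58), 1.51 Å for C5-C8 (0.90).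

The path goes on beyond the point at 74% of that stretch: the energy there is still 60.9 kcal/mol above the minimum at the product end of the path. The step as a whole comes with a -67.6 kcal/mol reaction energy at B3LYP-D3(BJ)/def2-SVP in the gas phase, in electronic energy, between the minima at the two ends of the path.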